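What does the transition state of the step `c1c(C)ccc(c1)NC(Nc1c2c([n:1]cn1)n(c(n2)-c1occc1)C)=O.CNC([CH2:5][Cl:2])=O>>O=C(NC)[CH2:5][n+:1]1cnc(NC(Nc2ccc(cc2)C)=O)c2nc(-c3occc3)n(c12)C.[Cl-:2]` look like, and how high is its barrier?

N1 is a ring nitrogen of the substrate, bonded to a ring carbon that bears hydrogen and to a ring-fusion carbon. That fusion carbon also carries the methyl-bearing nitrogen of the fused ring. The urea group and the furan ring stand on other ring carbons. In the chloroacetamide, C5 is a methylene carbon bonded to Cl2 and to the carbonyl carbon of the amide group. N1-C5 forms and C5-Cl2 breaks. The reactants are neutral, and the products are a cation and a chloride anion.

As drawn, the step is a displacement of halide from an alkyl halide by a pyridine-type ring nitrogen.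

The forecaster reasoned that only the attraction within the ion pair would stabilise the separating charges. The forecaster judged N1 a poor nucleophile in an electron-poor ring. The forecaster expected the amide carbonyl to activate C5 and the amide hydrogen to lean toward the departing chloride. The forecaster concluded that these two effects should lower the barrier relative to a plain alkyl chloride. The forecaster argued that charge separation should demand strong stretching of C5-Cl2. The forecaster expected the weak nucleophile and the activated carbon to keep N1-C5 from being very short.

How long are the two bonds? For scale, the calculation yields a C5-Cl2 length of 1.78 Å at the reactant end of the path and an N1-C5 distance of 1.48 Å at the product end. Next comes N1-C5 at 1.94 Å and C5-Cl2 at 2.36 Å at the saddle. The forecast of 1.98 Å for N1-C5 ended up 0.04 Å too long. Concerning the carbon-chlorine bond, the guess of 2.35 Å for C5-Cl2 ended up 0.01 Å too short.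

GFN2-xTB provided the Wiberg bond orders and the charges. In these terms the computation finds N1-C5 with a bond order of 0.40 in the transition state and C5-Cl2 with a bond order of 0.45. Which partner gives electrons? The substrate has given up charge at the saddle point, and the chloroacetamide has taken up charge at the transition state.

The source of the geometries and energies is the neural network potential OrbMol v2. Barriers start from the partners' complex, as gas-phase free energy (1 atm, 298 K, Grimme's treatment of low modes), if nothing else is said. How high is the climb? The computed answer is a barrier of 46.7 kcal/mol. The blind guess of 30.0 kcal/mol for the barrier ended up 16.7 kcal/mol too low. The path started from one starting conformer. The potential approximates ωB97M-V in def2-TZVPD.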